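`Cl[C:4]#[N+:6][N-:5]c1ccccc1.c1coc([C:2]#[N:3])n1`

The two reactions differ in one group, the group on C4: the chloro member carries chlorine there, the hydrogen member carries hydrogen. The chloro member is drawn as `Cl[C:4]#[N+:6][N-:5]c1ccccc1.c1coc([C:2]#[N:3])n1>>Cl[c:4]1[n:6][n:5](-c2ccccc2)[c:2](-c2ncco2)[n:3]1`, the hydrogen member as `c1ccc([N-:5][N+:6]#[CH:4])cc1.c1coc([C:2]#[N:3])n1>>c1ccc(-[n:5]2[n:6][cH:4][n:3][c:2]2-c2ncco2)cc1`. Everything else is shared: the phenyl group on N5 and the molecule `[N:3]#[C:2]c1ncco1`, whose cyano carbon C2 is bonded to N3.

Where does the group sit relative to the reacting atoms? C4 is an atom that gains a bond. C4-N3 forms, N5-C2 forms in the same step, and the chain C4, N6, N5 closes with C2 and N3 into a ring of five atoms in the product `Cl[c:4]1[n:3][c:2](-c2ncco2)[n:5](-c2ccccc2)[n:6]1`. The triple bonds C4-N6 and N3-C2 both end up inside that ring.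

How high is the barrier with each group, and what does the transition state look like with each?

Unless something else is named, an energy here is an electronic energy at ωB97M-V/def2-TZVP on geometries from B3LYP-D3(BJ)/def2-SVP in the gas phase, and a barrier is counted from the separated molecules. With these two groups on C4, from the hydrogen member to the chloro member the barrier in electronic energy above the separated molecules at ωB97M-V/def2-TZVP//B3LYP-D3(BJ)/def2-SVP in the gas phase goes down by 1.8 kcal/mol, from 7.4 kcal/mol to 5.6 kcal/mol.

Now each transition state. By bond order is meant the Wiberg bond order in the IAO basis, by charge the IAO charge, at B3LYP-D3(BJ)/def2-SVP. Where on the path does each one stand? The transition state is early in both members.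

How far have the two new bonds come, C4-N3 with the group on one of its atoms and N5-C2 at the other end of the ring? And what of the charges on N3 and C2? The two members are about the same in the mean share of their change in bond order that the two forming bonds have made, the charge on N3 and the charge on C2, all at the transition state.

What charge does C4 itself hold, the atom that bears the group? The charge on C4 at the transition state of the chloro member, 0.02 e, is more positive than that at the transition state of the hydrogen member, -0.04 e.

N5, the atom that carries the phenyl group, is the other end of the reacting chain. What charge sits there? The charge on N5 at the transition state of the hydrogen member, -0.23 e, is more negative than that at the transition state of the chloro member, -0.20 e.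

How evenly do the two new bonds develop in each member? The synchronicity at the transition state of the chloro member, 0.79, is larger than that at the transition state of the hydrogen member, 0.72.

Where does the step end? Each member arrives at its ring of five atoms, with the group still on C4. In the calculation, the reaction energy in electronic energy between the separate, relaxed molecules of the two sides at ωB97M-V/def2-TZVP//B3LYP-D3(BJ)/def2-SVP in the gas phase for the chloro member, -91.2 kcal/mol, is lower than that for the hydrogen member, -85.8 kcal/mol.

How does the barrier look with the method of the geometries? In the calculation, the barrier in electronic energy above the separated molecules at B3LYP-D3(BJ)/def2-SVP in the gas phase for the hydrogen member, 3.8 kcal/mol, is higher than that for the chloro member, 1.8 kcal/mol.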